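`C=[C:5]([C:7]#N)[C:9](C)=[C:3](N)N`

Two bonds carry this step. C3-C7 forms and C5-C7 breaks, which means that the cyano group, attached through its carbon C7, leaves C5 and arrives at C3. The starting molecule is `C=[C:5]([C:7]#N)[C:9](C)=[C:3](N)N`. In it C5 bears a terminal methylene group and the cyano group, and it is joined by a single bond to C9. C9 bears a methyl group and is doubly bonded to C3, the carbon that holds both amino groups. The product is `C=[C:5]=[C:9](C)[C:3](N)(N)[C:7]#N`. There C3 has four single bonds, two of them to nitrogen, one to C7 and one to C9. Between the migration origin and the terminus, C9-C5 rises to a double bond, while C3-C9 drops to a single bond. C5 is then doubly bonded on both sides, to the methylene carbon and to C9.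

What does the saddle point look like? The reacting atoms C3, C9, C5 and C7 form a ring of four atoms there, with C7 held between the carbon it leaves and the carbon it joins. The saddle point and the minima on both sides were optimised at B3LYP-D3(BJ)/def2-SVP in the gas phase; every other level enters as a single point on those structures.

A sceptic now wants to know what a barrier for this step means before quoting one. How high is it, and by how much does the number differ when another level evaluates the same stationary points? What does the dispersion term contribute? A convention has to be fixed before any answer: what follows is electronic energy at B3LYP-D3(BJ)/def2-SVP in the gas phase wherever nothing else is named, with each barrier counted from the minimum at the reactant end of the path.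

The dispersion term comes up before anything else, and the calculation finds that at B3LYP-D3(BJ)/def2-SVP, in electronic energy, the D3(BJ) dispersion term moves the barrier, counted from the minimum at the reactant end of the path, by 0.3 kcal/mol, which counts as about the same.

Next the basis set and the functional are exchanged at once. Computed that way, in electronic energy in the gas phase, the change from B3LYP-D3(BJ)/def2-SVP to M06-2X/def2-TZVP//B3LYP-D3(BJ)/def2-SVP raises the barrier, counted from the minimum at the reactant end of the path, by 2.7 kcal/mol.

One further level remains to be asked about. Here, in electronic energy in the gas phase, the change from B3LYP-D3(BJ)/def2-SVP to ωB97M-V/def2-TZVP//B3LYP-D3(BJ)/def2-SVP moves the barrier, counted from the minimum at the reactant end of the path, by 0.8 kcal/mol, which counts as about the same.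

With the shifts known, the absolute heights can be set side by side in that order of levels: the barrier in electronic energy above the minimum at the reactant end of the path in the gas phase, always with the saddle point and the minima on both sides as optimised at B3LYP-D3(BJ)/def2-SVP, comes to 76.8 kcal/mol at B3LYP-D3(BJ)/def2-SVP, 76.5 kcal/mol at B3LYP/def2-SVP, 79.5 kcal/mol at M06-2X/def2-TZVP and 77.6 kcal/mol at ωB97M-V/def2-TZVP.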